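Which groups sit on the reacting atoms? Take the reaction as drawn, `COC(=O)C[C:8]#[N+:7][S-:1].COC[CH:9]=[CH2:4]>>COC[C@H:9]1[C:8](CC(=O)OC)=[N:7][S:1][CH2:4]1`. On the left, C8 carries a methylene that bears a methyl ester group, and it is tied to N7, which ends in S1. On the alkene, C9 carries a methoxymethyl group, while C4 is a bare methylene end.

As drawn, from left to right, this step is a 1,3-dipolar cycloaddition of a nitrile sulfide to an alkene.

Two bonds form, C8-C9 and S1-C4, and C9-C4 drops to a single bond. C8-N7 is drawn triple on the left and double on the right. The drawn product has a five-membered ring.

What could be inferred before any calculation? The forecaster judged the dipole to be intrinsically reactive and expected a low barrier for addition to an ordinary alkene. The methoxymethyl group was thought to perturb the double bond only weakly. The forecaster expected the ester-bearing methylene to help marginally. The forecaster reasoned that trading two pi bonds for two sigma bonds should be strongly exothermic. It thought the weaker sulfur-carbon bond would make the gain somewhat smaller than for oxygen dipoles.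

A sceptic must ask what any such number is a number of. The convention comes first: unless something else is named, an energy here is an electronic energy at ωB97M-V/def2-TZVP on geometries from B3LYP-D3(BJ)/def2-SVP in the gas phase, and a barrier is counted from the separated molecules. The climb to the saddle point comes out as a barrier of 6.0 kcal/mol in electronic energy above the separated molecules at ωB97M-V/def2-TZVP//B3LYP-D3(BJ)/def2-SVP in the gas phase. The blind forecast of 10.0 kcal/mol for the barrier in electronic energy above the separated molecules at ωB97M-V/def2-TZVP//B3LYP-D3(BJ)/def2-SVP in the gas phase lies 4.0 kcal/mol over the calculated value.

Is a bare electronic energy enough? Once the vibrations are counted, the calculation arrives at a barrier of 8.0 kcal/mol in electronic energy with zero-point energy above the separated molecules at ωB97M-V/def2-TZVP//B3LYP-D3(BJ)/def2-SVP in the gas phase.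

The enthalpy of activation is the difference in heat content between the saddle point and the starting state, with vibrational and thermal energy counted in. For this step the calculation has a barrier of 7.1 kcal/mol in enthalpy above the separated molecules at ωB97M-V/def2-TZVP//B3LYP-D3(BJ)/def2-SVP in the gas phase.

And what of free energy? The harmonic treatment brings a barrier of 22.8 kcal/mol in free energy (harmonic, 1 atm) above the separated molecules at ωB97M-V/def2-TZVP//B3LYP-D3(BJ)/def2-SVP in the gas phase. Do the low modes need separate care? Handled after Grimme, they give a barrier of 22.7 kcal/mol in free energy (low modes after Grimme, 1 atm) above the separated molecules at ωB97M-V/def2-TZVP//B3LYP-D3(BJ)/def2-SVP in the gas phase. The standard state remains to be tested. Here the harmonic count gives a barrier of 20.9 kcal/mol in free energy (harmonic, 1 M) above the separated molecules at ωB97M-V/def2-TZVP//B3LYP-D3(BJ)/def2-SVP in the gas phase, and the Grimme count gives a barrier of 20.8 kcal/mol in free energy (low modes after Grimme, 1 M) above the separated molecules at ωB97M-V/def2-TZVP//B3LYP-D3(BJ)/def2-SVP in the gas phase.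

Must the count start from separated molecules at all? The two partners also form a complex. Measured from it, the saddle point stands at a barrier of 14.6 kcal/mol in electronic energy above the complex of the two partners at ωB97M-V/def2-TZVP//B3LYP-D3(BJ)/def2-SVP in the gas phase. The same start yields a barrier of 16.4 kcal/mol in free energy (low modes after Grimme, 1 atm) above the complex of the two partners at ωB97M-V/def2-TZVP//B3LYP-D3(BJ)/def2-SVP in the gas phase.

How far apart do the two zeros lie? Counted from the complex of the two partners the barrier in electronic energy at B3LYP-D3(BJ)/def2-SVP in the gas phase is 11.7 kcal/mol higher than counted from the separated molecules. The depth of the complex is no sharp number here: in a double-zeta basis close partners borrow each other's basis functions, and that lowers both the complex and the transition state by a few kcal/mol against the separated molecules.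

Where does the step lead? The step shows a -36.5 kcal/mol reaction energy in electronic energy between the minima at the two ends of the path at B3LYP-D3(BJ)/def2-SVP in the gas phase. The path also has a -44.5 kcal/mol reaction energy in electronic energy between the minima at the two ends of the path at ωB97M-V/def2-TZVP//B3LYP-D3(BJ)/def2-SVP in the gas phase. The two sides have a -56.7 kcal/mol reaction energy in electronic energy between the separate, relaxed molecules of the two sides at ωB97M-V/def2-TZVP//B3LYP-D3(BJ)/def2-SVP in the gas phase. The blind forecast of -48.0 kcal/mol for the reaction energy in electronic energy between the separate, relaxed molecules of the two sides at ωB97M-V/def2-TZVP//B3LYP-D3(BJ)/def2-SVP in the gas phase lies 8.7 kcal/mol over the calculated value.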